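A: The bonds that change stand in `[O:4]=[C:7]([O:6][C@H:5]1[C@H:1](NC(COc2c(C)cccc2C)=O)CCCC1)C>>[C:7]([OH:4])(C)=[O:6].[CH:5]1=[C:1](NC(COc2c(cccc2C)C)=O)CCCC1`: O4-H1 forms, O6-C5 breaks and C1-H1 breaks.

A: The reaction is a loss of acetic acid from an acetate.

B: Which groups sit on those atoms?

A: C1 is the ring carbon bearing H1 and the amide nitrogen. C5 is its ring neighbour and bears O6, the ester oxygen. O4 is the carbonyl oxygen on C7, and C7 also bears a methyl group. The acyl group on the nitrogen carries a dimethylphenoxy unit, and none of its bonds is among the three.

B: So the acetate's own carbonyl oxygen takes H1?

A: Yes. In the products O4 bears the former H1, C7-O4 drops to a single bond, C7-O6 becomes double, and C5-C1 becomes a double bond.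

B: What do the two breaking bonds measure in the reactant?

A: The reactant has C1-H1 at 1.09 Å at the reactant end and an O6-C5 distance of 1.45 Å at the path's start.

B: And at the saddle point?

A: The saddle point shows 1.31 Å for O4-H1 and 2.05 Å for O6-C5 and 1.31 Å for C1-H1 at the saddle. The acetic acid has O4-H1 of length 0.98 Å in the path's last minimum. Lengths are one measure; the Wiberg bond orders were computed with GFN2-xTB.

B: What do those give for the three drawn bonds?

A: Around H1 the calculation yields a bond order of 0.46 for C1-H1 in the transition state and a bond order of 0.36 for O4-H1. The bond between C5 and its oxygen carries a bond order of 0.27 for O6-C5.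

B: And the bonds around C7, and the ring bond C5-C1?

A: C7 carries a bond order of 1.39 for C7-O4 and a bond order of 1.51 for C7-O6. The ring bond shows a bond order of 1.33 for C5-C1.

B: What is the barrier?

A: The scale is gas-phase electronic energy, from the starting minimum. A neural network potential named OrbMol v2 yielded the energies and geometries. The potential approximates ωB97M-V with def2-TZVPD. A small network taught on like steps at the potential's target DFT level adjusted the electronic energies and left the geometries unchanged. For this step the computation finds a 44.2 kcal/mol barrier. A single initial conformer underlies the barrier.

B: And where do the products lie?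

A: For acetic acid and the ring alkene the computation yields a 4.9 kcal/mol reaction energy, between the two end minima, where the products lie together as one complex. Zero-point energy is left out of the electronic energies, while a hydrogen moves in this step.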